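What has to happen in this step, `C[CH:1]([C-:2]=[NH2+:9])/[C:5](N)=C\N>>C/[CH:1]=[C:2](\[C:5](N)=C/N)[NH2:9]`, and what barrier does it carry?

The bonds to be made and broken come straight from the labels: C5-C2 forms and C5-C1 breaks. A class here gathers steps in which the same bonds change; in this step a carbon-carbon bond forms, a carbon-carbon bond breaks, a carbon-carbon single bond becomes a double bond and a carbon-nitrogen double bond becomes a single bond; its fellow members are steps that start from one molecule, from a public data set, recomputed here. Of a structure only the changing bonds, and which of them have an atom in common, decide on membership; 9 non-hydrogen atoms is the largest member's size.

Take the reactant atom by atom. It is an open chain. C1 bears a methyl group, a hydrogen, C2 and C5. C2 carries no hydrogen: its neighbours are C1 and N9, it is drawn with a formal negative charge, and it has a double bond to N9. N9 carries two hydrogens and the formal positive charge, and the molecule as a whole is neutral. C5 bears an amino group and a double bond to an unlabelled carbon, which in turn carries a second amino group and a hydrogen. This whole unit is attached at C1 in the reactant and has to end up on C2. At the saddle point C1, C2 and C5 form a three-membered ring, and N9 lies outside it. In the product C2-C1 rises to a double bond and C2-N9 drops to a single bond, with C2 now bearing C5 and an amino group built on N9, C1 bearing the methyl group and its hydrogen, and every atom free of formal charge.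

B3LYP-D3(BJ)/def2-SVP for energies, geometries and harmonic frequencies alike, an ideal gas at 298.15 K and 1 atm; in this class one molecule passes through the saddle point, and barriers count from the minimum at the reactant end of the path. To reach a free energy of activation the electronic barrier is corrected for zero-point energy, for thermal enthalpy and, through minus the temperature times its change, for entropy. -0.7 kcal/mol: that is the correction of this step, whose barrier is 29.4 kcal/mol in electronic energy and 28.7 kcal/mol in free energy. 114 steps of the class are counted: their median correction is -1.3 kcal/mol, and four of five run from -2.2 kcal/mol to -0.5 kcal/mol; this step's correction lies inside that range. For a further step of the class: its electronic barrier less 1.3 kcal/mol, margin 0.9 kcal/mol: enough in at least four of five counted steps. What the median correction gives here, 28.1 kcal/mol, misses the computed 28.7 kcal/mol by 0.6 kcal/mol: inside the margin.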